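Which bonds have to be made and broken between the labelled atoms of `CCC(=O)[C:1]1=[C:4](c2ccccc2)[CH2:7][C:8](=[O:2])[CH2:5]1>>CCC(=O)[C:1]([C:4](c1ccccc1)=[CH2:7])=[CH2:5].[C-:8]#[O+:2]`?

The step drawn here, read from left to right, is a cheletropic loss of carbon monoxide from a cyclic ketone to a diene.

Which bonds are lost outright? Two bonds break, C7-C8 and C5-C8. Each joins the carbonyl carbon C8 to a ring methylene carbon, C7 on one side and C5 on the other. No bond forms between atoms that were apart; the remaining changes lie between atoms already bonded.

What does the reactant look like around these bonds? `CCC(=O)[C:1]1=[C:4](c2ccccc2)[CH2:7][C:8](=[O:2])[CH2:5]1` is a five-membered ring of C1, C4, C7, C8 and C5, a cyclic ketone with O2 double-bonded to C8. The one carbon-carbon double bond of the ring is C4-C1. C8 is joined to neither C1 nor C4: a methylene carbon lies between on each side.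

What sits at the reacting atoms? C1 bears a propanoyl group, bonded through its carbonyl carbon. C4 bears a phenyl ring. C7 and C5 each carry two hydrogens. C8 carries O2 beyond its two ring bonds.

What is new in the products? The ring is open and `[CH2:5]=[C:1]([C:4](=[CH2:7])c1ccccc1)C(=O)CC` is a diene: C7-C4 rises to a double bond, C1-C5 rises to a double bond, and C4-C1 drops to a single bond, with C7 and C5 now methylene ends. The second product, `[C-:8]#[O+:2]`, is carbon monoxide: C8-O2, the double bond of the ketone, is drawn there as a triple bond, with a formal negative charge on C8 and a formal positive charge on O2.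

Barriers from the reactant at its lowest located minimum, in electronic energy, in the gas phase, on geometries optimised at B3LYP-D3(BJ)/def2-SVP.

Between B3LYP-D3(BJ)/def2-SVP and B3LYP-D3(BJ)/def2-TZVP this step's barrier moves by -3.4 kcal/mol: from 53.5 kcal/mol to 50.1 kcal/mol.

That move has a median of -3.5 kcal/mol in its class (378 steps computed alike) and runs from -4.0 kcal/mol to -2.7 kcal/mol in eight of ten: this step lies inside that span.

What to allow for on a next step of this class computed alike: 0.8 kcal/mol around the barrier at B3LYP-D3(BJ)/def2-SVP with the class's median added, as in eight of ten or more of these steps.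

On this step itself 53.5 kcal/mol with the median added gives 50.0 kcal/mol, 0.1 kcal/mol from the 50.1 kcal/mol at B3LYP-D3(BJ)/def2-TZVP: within that allowance.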